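Start with what you can read off the drawing: `CN(C)C(=O)[C@@H]1C[C@@H:4]2[CH:6]=[CH:9][C@H:7]1[C:2](=O)[O:3]2>>O=[C:2]=[O:3].CN(C)C(=O)[C@@H]1C[CH:4]=[CH:6][CH:9]=[CH:7]1`. The step drawn here, read from left to right, is a retro-Diels-Alder loss of carbon dioxide from the bicyclic adduct of a 2-pyrone and an alkene. What sits on the reacting atoms? C7 bears one hydrogen, the lactone carbonyl carbon C2, the alkene carbon C9 and a ring carbon that carries the dimethylamide group. C4 bears one hydrogen, the lactone oxygen O3, the alkene carbon C6 and a methylene carbon. How are these two bridgeheads connected? Through three bridges of two atoms each: O3 and C2, then C6 and C9 with their double bond, then the methylene carbon and the amide-bearing carbon. The alkene bridge and the saturated bridge make up, with C4 and C7, a six-membered carbon ring. Which bonds must break? Two: C7-C2 and C4-O3. What is new in the products? O3-C2 rises to a double bond, and C2 leaves as the centre of carbon dioxide, bearing two doubly bonded oxygens. In the six-membered ring, C7-C9 and C6-C4 each rise to a double bond, C9-C6 drops to a single bond, and C4 and C7 now each bear one hydrogen as alkene carbons. The two barriers are taken from the reactant at its lowest located minimum; one level serves throughout, B3LYP-D3(BJ)/def2-SVP, for geometries and harmonic frequencies too; free energies are for an ideal gas at 1 atm, 298.15 K; in this class one molecule passes through the saddle point. The Gibbs free energy of activation is the electronic barrier plus the changes in zero-point energy and thermal enthalpy, plus the entropy term, which is minus the temperature times the change in entropy. This step has an electronic barrier of 30.1 kcal/mol; in free energy it stands at 27.0 kcal/mol: a correction of -3.1 kcal/mol. Taken alone the entropy term amounts to -0.9 kcal/mol; with one molecule, translation is kept and rotation nearly so, and what changes is vibration. 244 steps of the class are counted: their median correction is -3.0 kcal/mol, and four of five run from -3.5 kcal/mol to -2.6 kcal/mol; this step's correction lies inside that range. The rule to carry over: electronic barrier less 3.0 kcal/mol gives the barrier in free energy, within 0.5 kcal/mol for at least four in five counted steps. The rule's answer for this step is 27.1 kcal/mol, the calculated barrier 27.0 kcal/mol; they part by 0.1 kcal/mol: inside the margin.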